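Which bonds have to be made, and which have to be broken? Read them off the labels in this reaction: `O=C(C(F)(F)F)/[CH:2]=[CH:6]/[CH:7]=[CH:5]/CCC[CH:4]=[CH2:3]>>O=C(C(F)(F)F)[C@@H:2]1[CH2:3][C@H:4]2CCC[C@@H:5]2[CH:7]=[CH:6]1`. As drawn, from left to right, this step is an intramolecular Diels-Alder reaction.

Two bonds have to be made: C5-C4 and C2-C3. What has to be broken? No bond breaks outright and no atom leaves; the rest is a change of order. C5-C7 drops to a single bond, C6-C2 drops to a single bond, and C4-C3 drops to a single bond, while C7-C6 rises to a double bond.

Now, what is the reactant? You are looking at an open chain with no ring anywhere in it. At one end stands a ketone whose carbonyl carbon carries a trifluoromethyl group on one side and C2 on the other. From C2 the chain runs through the diene, C2, C6, C7 and C5, with both of its double bonds drawn trans. Then three methylene groups link C5 to C4, and C4 is the inner carbon of a terminal alkene whose outer end is C3.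

What sits at each reacting atom? C2 bears the ketone group and one hydrogen. C5 bears one end of the methylene tether and one hydrogen, and C4 bears the other end of that tether and one hydrogen. C3 is a methylene end with two hydrogens, and C6 and C7 bear one hydrogen each.

And the product? It holds two new rings: a six-membered ring of C2, C3, C4, C5, C7 and C6, with its double bond at C7-C6, and a five-membered ring closed by C5-C4 and the three methylene groups. The two rings share C5-C4, and C2, C4 and C5 are drawn as stereocentres.

Counted from the reactant at its lowest located minimum: electronic energies, gas phase, geometries from B3LYP-D3(BJ)/def2-SVP throughout. +3.7 kcal/mol: by so much this step's barrier moves from B3LYP-D3(BJ)/def2-SVP, 21.7 kcal/mol, to B3LYP-D3(BJ)/def2-TZVP, 25.4 kcal/mol. The 329 steps of its class computed alike show +2.9 kcal/mol in the median for that change, eight of ten between +1.6 kcal/mol and +4.2 kcal/mol: this step lies inside that span. For a next step of this class computed alike: add the class's median to the barrier at B3LYP-D3(BJ)/def2-SVP and allow for 1.3 kcal/mol: so near the sum came to the barrier at B3LYP-D3(BJ)/def2-TZVP in eight of ten or more of these steps. Held against this step: the sum, 24.6 kcal/mol, lies 0.8 kcal/mol from the barrier at B3LYP-D3(BJ)/def2-TZVP, 25.4 kcal/mol: inside the allowance.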